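`O=[S:4]1(=O)[CH2:8][CH:2]=[CH:1][C@@H:9]1c1ccco1>>O=[S:4]=O.c1coc(/[CH:9]=[CH:1]/[CH:2]=[CH2:8])c1`

`O=[S:4]1(=O)[CH2:8][CH:2]=[CH:1][C@H:9]1c1ccc(Br)cc1>>O=[S:4]=O.Brc1ccc(/[CH:9]=[CH:1]/[CH:2]=[CH2:8])cc1`

As drawn, from left to right, either reaction is a cheletropic loss of sulfur dioxide from a 3-sulfolene to a diene.

The 2-furyl member and the 4-bromophenyl member share one ring, a five-membered ring of sulfur and four carbons. The sulfur, S4, carries two oxygens, each doubly bonded to it, and is joined in the ring to C8 and C9. C8 is a plain methylene. C2 and C1 make up the ring's one carbon-carbon double bond, with C2 next to C8 and C1 next to C9. In both members C8-S4 and C9-S4 break, and the sulfur leaves with its two oxygens. No new bond joins atoms that were apart: the four carbons stay in one chain. C8-C2 and C1-C9 each rise to a double bond, and C2-C1 drops to a single bond. C9 also carries a hydrogen and the one group that is changed. In the 2-furyl member that group is a furan ring joined through the carbon next to its oxygen. In the 4-bromophenyl member it is a benzene ring with a bromine opposite the point of attachment. It sits directly on C9, one of the two carbons whose bond to sulfur breaks. The products are sulfur dioxide and an open-chain diene with a bare methylene end at C8 and the group still on C9, the C1-C9 double bond being drawn trans.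

The zero of both barriers is the reactant at its lowest located minimum; the geometries come from B3LYP-D3(BJ)/def2-SVP for both levels; gaps of 1.0 kcal/mol or less are left uncalled; electronic energy and the gas phase hold for every barrier here.

At M06-2X/def2-TZVP, the 2-furyl member has a barrier of 23.5 kcal/mol and the 4-bromophenyl member one of 26.8 kcal/mol: the two lie 3.3 kcal/mol apart, and the 2-furyl member has the lower barrier.

The barriers at ωB97M-V/def2-TZVP are 26.4 kcal/mol for the 2-furyl member and 29.4 kcal/mol for the 4-bromophenyl member; between the two lies a gap of 3.0 kcal/mol, the 2-furyl member being the lower.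

Between M06-2X/def2-TZVP and ωB97M-V/def2-TZVP the two barriers move by +2.9 kcal/mol (the 2-furyl member) and +2.6 kcal/mol (the 4-bromophenyl member): the gap (the 4-bromophenyl member's barrier less the 2-furyl member's) goes from +3.3 kcal/mol to +3.0 kcal/mol and so moves by 0.3 kcal/mol.

Among 397 counted pairs that 293 reactions of the class form, a single barrier moves by a median of 2.1 kcal/mol, the gap of a pair by a median of 0.2 kcal/mol, signs left aside; eight of ten gaps keep within 0.4 kcal/mol; counted over the 240 pairs whose gap is called at M06-2X/def2-TZVP: the same order at ωB97M-V/def2-TZVP in 227, the other order in none, too close to call in 13; the count holds this pair too.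

When a further pair of the class is taken up, carry the gap over from M06-2X/def2-TZVP to ωB97M-V/def2-TZVP unchanged and allow 0.4 kcal/mol, which covers eight cases of ten; against a gap's 0.2 kcal/mol, a barrier's own median move is 2.1 kcal/mol: twice as much or more; none of these numbers says how accurate either level is.

With 0.3 kcal/mol, the move of this pair's gap lies within the 0.4 kcal/mol that eight of ten keep; the 2-furyl member has the lower barrier at M06-2X/def2-TZVP and at ωB97M-V/def2-TZVP alike: the order holds.

How often such an estimate holds was counted on some computed cases of the class; for further cases it may hold less often.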